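Which bonds are made and broken in the step `C[C:6]1=[CH:4][C@@H:7](C2CC2)[O:8]1>>C[C:6](/[CH:4]=[CH:7]/C1CC1)=[O:8]`, and what is the molecule on each side?

As drawn, from left to right, this step is a four-electron ring opening of a 2H-oxete.

The bond that has to be broken is O8-C7, and no two atoms that stand apart in the reactant become bonded. In the drawing, O8-C6 rises to a double bond, C4-C7 rises to a double bond, and C6-C4 drops to a single bond. The reactant is a four-membered ring of one oxygen and three carbons, with one carbon-carbon double bond in the ring. The product is an open-chain ketone with a carbon-carbon double bond next to its carbonyl group, drawn trans. C6 bears a methyl group on both sides and becomes the carbonyl carbon, with O8 as the carbonyl oxygen. C7 bears the cyclopropyl group and is a stereocentre in the reactant; in the product it is an alkene carbon and no stereocentre remains.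

The level is B3LYP-D3(BJ)/def2-SVP in the gas phase, for geometries and harmonic frequencies too; for both reaction energies the reactant side's energy is taken off the product side's: a difference between the reactant and the product, each at its lowest located minimum; the class is one in which one molecule becomes another; each species counts as an ideal gas at 1 atm, 298.15 K. This step's reaction energy: -29.6 kcal/mol in electronic energy, -31.0 kcal/mol in free energy; the correction is -1.4 kcal/mol. The entropy term alone comes to -1.3 kcal/mol: as many molecules leave as entered, and what changes is mostly vibration; the remaining -0.1 kcal/mol of the correction comes from zero-point energy and thermal enthalpy. Whatever the class, over 14,077 computed steps in which one molecule becomes another, the largest with 26 non-hydrogen atoms, the corrections centre on a median of 0.0 kcal/mol, with four in five between -1.7 kcal/mol and +2.8 kcal/mol; for a step whose class is not counted, that gives: the electronic reaction energy as it stands, margin 2.8 kcal/mol. Counting this class alone, 319 steps give a median correction of -1.3 kcal/mol, four in five between -2.0 kcal/mol and -0.7 kcal/mol; the step told here stands inside that range. The class's rule gives a further step's reaction energy in free energy as its electronic reaction energy less 1.3 kcal/mol, give or take 0.7 kcal/mol (how far that range reaches from its median); neither margin says how accurate a reaction energy is at this level: each measures the spread of the correction. Worked on this step, the rule by the count of molecules keeps -29.6 kcal/mol; computed: -31.0 kcal/mol; 1.4 kcal/mol apart, inside the count's margin of 2.8 kcal/mol. The class's rule on this step: -29.6 kcal/mol less 1.3 kcal/mol gives -30.9 kcal/mol, 0.1 kcal/mol from the computed -31.0 kcal/mol, inside the class's margin of 0.7 kcal/mol; here the class's rule comes nearer.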